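Which bonds change in the step `c1(C(N(C[CH:2]=[CH2:7])c2n(nc[c:9]2)C2CCCC2)=O)cc(OC)c(OC)c(OC)c1>>[C@H:2]1([CH2:7])[c:9]2c(N(C(=O)c3cc(c(c(c3)OC)OC)OC)C1)n(nc2)C1CCCC1`, and how high is its barrier?

C9 belongs to the five-membered ring with two nitrogens; it carries no hydrogen and is drawn as the radical centre. One neighbour of C9 is a ring carbon with a hydrogen. The other neighbour is the ring carbon that bears the amide nitrogen, and beyond that carbon stands the ring nitrogen with the cyclopentyl group. The amide nitrogen also carries the trimethoxybenzoyl group and the allyl group, whose methylene next to nitrogen is bonded to C2. C2 bears one hydrogen and is double-bonded to the terminal C7. What happens here is an attack of an aryl radical on an allyl group that makes a five-membered ring. The bond C2-C9 forms and C7-C2 drops to a single bond. In the product, C7 is the radical centre, a methylene end outside the new ring.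

The allyl double bond appears as C7-C2 measuring 1.32 Å at the path's start. How far apart are C2 and C9 at the saddle, and how much has the double bond stretched there? The calculation shows C2-C9 measuring 2.25 Å at the transition state, with a C7-C2 distance of 1.35 Å in the transition structure. The closed ring has C2-C9 of length 1.52 Å in the path's last minimum, beside C7-C2 measuring 1.49 Å at the path's end.

How large is the barrier, and what is the energy balance? For these energies, numbers mean gas-phase free energy (low modes treated after Grimme, at 298 K and 1 atm), counted from the reactant-side minimum. A neural network potential named OrbMol v2 provided both geometries and energies. This step has a barrier of 8.5 kcal/mol. It comes with a -27.0 kcal/mol reaction energy from one end of the path to the other. The path was followed from a single starting conformer. The potential imitates ωB97M-V in def2-TZVPD.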